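The forecaster could see the structures and the bonds that change, and it could see no energy, no length and no charge from the calculation. The drawing it had is this: `C=C/[CH:1]=[N+:4](\C)[CH2-:2].COC(=O)OC[C:3]#[CH:5]>>C=C[C@@H:1]1[N:4](C)[CH2:2][CH:5]=[C:3]1COC(=O)OC`.

As drawn, from left to right, this step is a 1,3-dipolar cycloaddition of an azomethine ylide to an alkyne.

What stands where? Partner A is `C=C/[CH:1]=[N+:4](/[CH2-:2])C`, which bears C1, C2 and N4, and partner B is `[CH:5]#[C:3]COC(=O)OC`, which bears C3 and C5. In partner A, C1 carries the vinyl group, C2 is an unsubstituted methylene end bearing the formal negative charge, and N4, with its methyl group and formal positive charge, stands between them. In partner B, C3 carries the methylene group of the carbonate, and C5 is the terminal carbon with its hydrogen. The new bonds are C1-C3 and C2-C5. The product ring holds five atoms: C1, N4, C2, C5 and C3. C1-N4 drops to a single bond, and C3-C5 is drawn triple in partner B and double in the ring.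

What could be reasoned from this alone? The forecaster reasoned that partner A should be a highly reactive dipole. It judged that partner B, with its weakly withdrawing carbonate, should be a mediocre but acceptable match. The saddle point was therefore expected to lie above the separated molecules.

The forecaster then turned to the two forming bonds. It reasoned that C1-C3 should be the longer of them, with the vinyl group on C1 and the larger substituent on C3. The unsubstituted C2 meeting the terminal C5 was expected to give the shorter bond. The forecaster assumed that forming bonds to an alkyne should be somewhat shorter than those to an alkene. It concluded that the transition state should be early, with both lengths still well above their product values.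

How high is the climb? Unless something else is named, an energy here is an electronic energy with zero-point energy at PBE0-D3(BJ)/def2-TZVP on geometries from B3LYP-D3(BJ)/def2-SVP in the gas phase and a barrier is counted from the separated molecules. The calculation gives a 4.8 kcal/mol barrier at PBE0-D3(BJ)/def2-TZVP//B3LYP-D3(BJ)/def2-SVP in the gas phase, in electronic energy with zero-point energy, above the complex of the two partners. Next comes a -2.4 kcal/mol barrier at PBE0-D3(BJ)/def2-TZVP//B3LYP-D3(BJ)/def2-SVP in the gas phase, in electronic energy with zero-point energy, above the separated molecules. The blind forecast of 10.0 kcal/mol for the barrier in electronic energy with zero-point energy above the separated molecules at PBE0-D3(BJ)/def2-TZVP//B3LYP-D3(BJ)/def2-SVP in the gas phase turned out 12.4 kcal/mol too high. The minus sign means that the saddle point lies below the separated molecules, which first bind to a complex 7.2 kcal/mol below them.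

And the end of the step? The two sides are separated by a -80.2 kcal/mol reaction energy at PBE0-D3(BJ)/def2-TZVP//B3LYP-D3(BJ)/def2-SVP in the gas phase, in electronic energy with zero-point energy, between the separate, relaxed molecules of the two sides.

What does each molecule pay to reach its shape at the saddle point? The electronic distortion energy of partner A at B3LYP-D3(BJ)/def2-SVP in the gas phase, 4.7 kcal/mol, is smaller than that of partner B, 7.5 kcal/mol. Set against these costs stands an electronic interaction energy of -18.6 kcal/mol between the two distorted partners at the transition state at B3LYP-D3(BJ)/def2-SVP in the gas phase.

Now the geometry of the saddle point, one forming bond at a time. For the bond joining the two unsubstituted ends, the optimised structure has C2-C5 measuring 2.35 Å at the transition state. The forecast of 2.22 Å for C2-C5 turned out 0.13 Å too short, which counts as a hit.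

The bond joining the two substituted carbons comes next, with C1-C3 measuring 2.64 Å. The forecast of 2.42 Å for C1-C3 turned out 0.22 Å too short.

The closed ring has C1-C3 measuring 1.52 Å at the product end of the path and C2-C5 measuring 1.50 Å.

Which way does electron density move between the molecules? By bond order is meant the Wiberg bond order in the IAO basis, by charge the IAO charge, at B3LYP-D3(BJ)/def2-SVP. The frontier orbitals open the question: the gap from the HOMO of partner B to the LUMO of partner A at B3LYP-D3(BJ)/def2-SVP, 6.8 eV, is larger than the gap from the HOMO of partner A to the LUMO of partner B at B3LYP-D3(BJ)/def2-SVP, 4.4 eV. At the saddle point, partner A has given up 0.15 e of charge at the transition state, and partner B has taken up 0.15 e of charge at the transition state.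

What has happened to the bonds themselves at that point? The new ones carry a C1-C3 bond order of 0.16 at the transition state and a C2-C5 bond order of 0.25. Among the bonds already present stand a C1-N4 bond order of 1.29, an N4-C2 bond order of 1.34 and a C3-C5 bond order of 2.61.

How far has the change gone? C1-C3 has made 15% of its change in bond order, and C2-C5 has made 23% of its change in bond order. On average the two forming bonds stand at 19% of their change in bond order. The calculation also has a synchronicity of 0.78 at the transition state, and the path has a single stage.

Where on the path does the saddle point stand, then? The blind forecast that the transition state would be early holds: the transition state is early.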